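`C[C:3](=[CH2:2])[O:4][CH2:7][C:5]#[C:6]c1ccc([N+](=O)[O-])cc1`

In the reactant, C3 carries a methyl group, a double bond to the methylene end C2, and the oxygen O4. O4 links C3 to a second methylene, C7, and C7 sits on C5, one end of a triple bond. The other end of that triple bond, C6, carries a benzene ring with a nitro group at the opposite position. Read along the chain, C2, C3, O4, C7, C5 and C6 make six atoms in a row. The reaction as drawn is `C[C:3](=[CH2:2])[O:4][CH2:7][C:5]#[C:6]c1ccc([N+](=O)[O-])cc1>>C[C:3]([CH2:2][C:6](c1ccc([N+](=O)[O-])cc1)=[C:5]=[CH2:7])=[O:4]`. The step drawn here, read from left to right, is a propargyl Claisen-type [3,3]-sigmatropic rearrangement to an allene.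

On the right of the arrow, C2 is bound to C6, and C7 has parted from O4. In the drawing, C2-C6 forms and O4-C7 breaks. The bonds between them shift as well. C3-O4 rises to a double bond, which gives a ketone with the methyl group and C2 on C3. C2-C3 drops to a single bond. C7-C5 rises to a double bond, and C5-C6 goes from triple to double, so C7, C5 and C6 make up the allene, with C7 as its methylene end and the ring on C6. The methyl group, the ring and the nitro group are drawn alike on both sides.

The path can now be followed from its reactant end. What follows is electronic energy at B3LYP-D3(BJ)/def2-SVP in the gas phase, with each barrier counted from the minimum at the reactant end of the path, wherever nothing else is named. Bond orders are Wiberg bond orders in the IAO basis.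

Where do the atoms C2 and C6 stand, and O4 and C7, near the opening of the stretch? At 1% of the stretch of the path in which the bonds change, the electronic energy at B3LYP-D3(BJ)/def2-SVP in the gas phase is 13.9 kcal/mol above the minimum at the reactant end of the path, with C2-C6 at 2.66 Å (bond order 0.04), O4-C7 at 1.46 Å (0.89).

The path has a single stage. Where on this path does the transition state lie? 43% of the stretch of the path in which the bonds change lies before the transition state. Measured by bond order, the two forming and breaking bonds have made 40% of their change in bond order at the transition state, on average: by that measure (under 40% early, over 60% late) it is central; where it lies on the way, in per cent of the stretch, is another measure.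

How high is the transition state? The calculation gives a 25.6 kcal/mol barrier at B3LYP-D3(BJ)/def2-SVP in the gas phase, in electronic energy, above the minimum at the reactant end of the path. Beside that barrier stands a 29.8 kcal/mol barrier at ωB97M-V/def2-TZVP//B3LYP-D3(BJ)/def2-SVP in the gas phase, in electronic energy, above the minimum at the reactant end of the path.

One further point of the path again takes C2-C6 and O4-C7. At 77% of the stretch of the path in which the bonds change, the electronic energy at B3LYP-D3(BJ)/def2-SVP in the gas phase is 6.7 kcal/mol above the minimum at the reactant end of the path, with C2-C6 at 1.73 Å (bond order 0.83), O4-C7 at 2.10 Å (0.14). At 77% of that stretch the path is not yet at its end: the energy there lies 31.7 kcal/mol above the minimum at the product end of the path. The step comes out with a reaction energy of -25.0 kcal/mol at B3LYP-D3(BJ)/def2-SVP in the gas phase, in electronic energy, between the minima at the two ends of the path.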